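Each alkene carbon of `C/[CH:8]=[CH:4]\C`, C4 and C8, carries one methyl group and one hydrogen, and the two methyl groups stand cis across the double bond. In carbamic acid, `O=[C:2](O)[NH2:3]`, the carbonyl carbon C2 carries a hydroxyl group and the amino nitrogen N3. The step as drawn is `C/[CH:8]=[CH:4]\C.O=[C:2](O)[NH2:3]>>C[CH:8]([CH:4](C)[C:2](=O)O)[NH2:3]`. The steps of one class all share one pattern of changing bonds between the same elements; in this step a carbon-carbon bond forms, a carbon-nitrogen bond forms, a carbon-nitrogen bond breaks and a carbon-carbon double bond becomes a single bond; the members are steps that start from two molecules, taken from a public data set and computed anew. The sorting looks at the changing bonds and at which of them share an atom, at nothing beyond in the molecules; the members hold up to 10 non-hydrogen atoms.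

The two alkene carbons are alike as drawn, so either one can take the nitrogen; here it goes to C8. The step pulls carbamic acid apart across the alkene. C2-N3 breaks. C4-C2 forms, joining the carbonyl carbon to one alkene carbon. C8-N3 forms, joining the nitrogen to the other. C4-C8 drops to a single bond. At the saddle point, C2, N3, C8 and C4 make up a ring of four atoms. The product is the open-chain amino acid `C[CH:8]([NH2:3])[CH:4](C)[C:2](=O)O`: C4 now bears the carboxylic acid group, and C8 bears the amino group on the neighbouring carbon.

Barriers from the separated molecules, in electronic energy, in the gas phase, on geometries optimised at B3LYP-D3(BJ)/def2-SVP. This step's barrier is 59.2 kcal/mol at M06-2X/def2-TZVP and 58.0 kcal/mol at ωB97M-V/def2-TZVP: it moves by -1.2 kcal/mol. Of its class 217 steps are computed alike: for them that move has a median of -0.9 kcal/mol, and eight of ten lie between -2.0 kcal/mol and +0.2 kcal/mol: this step lies inside that span. Here the allowance outweighs the class's median move, -0.9 kcal/mol; what carries over to a next step computed alike is the barrier at M06-2X/def2-TZVP plus the class's median, with an allowance of 1.1 kcal/mol, as an estimate of the barrier at ωB97M-V/def2-TZVP: the sum lay that near in eight of ten or more of the steps counted. With nothing added this step's barriers at M06-2X/def2-TZVP and at ωB97M-V/def2-TZVP lie 1.2 kcal/mol apart; adding the median gives 58.3 kcal/mol and leaves 0.3 kcal/mol: within the allowance. This step is itself among the 217 steps counted.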